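Which way round does this ketene add to the silyl alkyne, and does the calculation name one orientation?

Let us begin with what the two paths share. They start from the same two molecules, `O=[C:9]=[C:2](F)F` and `CC[C:6]#[C:3][Si](C)(C)C`. In the ketene, C9 carries the oxygen and C2 carries the two fluorine atoms. In the alkyne, C6 carries the ethyl group and C3 carries the trimethylsilyl group. On each path two new carbon-carbon bonds form, and each product holds a four-membered ring. In each product, C3 and C6 are joined by a double bond in the ring, and C2 and C9 are joined by a single bond.

The fork lies in which end of the ketene meets which end of the alkyne. On the lighter-group carbon to carbonyl carbon path, drawn as `O=[C:9]=[C:2](F)F.CC[C:6]#[C:3][Si](C)(C)C>>CC[C:6]1=[C:3]([Si](C)(C)C)[C:2](F)(F)[C:9]1=O`, C9-C6 forms and C2-C3 forms. On the heavier-group carbon to carbonyl carbon path, drawn as `O=[C:9]=[C:2](F)F.CC[C:6]#[C:3][Si](C)(C)C>>CC[C:6]1=[C:3]([Si](C)(C)C)[C:9](=O)[C:2]1(F)F`, C9-C3 forms and C2-C6 forms. So the carbonyl carbon ends up beside the ethyl-bearing carbon in one product and beside the silyl-bearing carbon in the other.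

A yardstick helps with what is still open: by bond order is meant the Wiberg bond order in the IAO basis, at B3LYP-D3(BJ)/def2-SVP. How far has each new bond come at each transition state? How high is each barrier? Does the calculation separate the two paths?

Follow the path to `CC[C:6]1=[C:3]([Si](C)(C)C)[C:2](F)(F)[C:9]1=O`: C9-C6 has covered 32% of the way to its product bond order at the transition state of the lighter-group carbon to carbonyl carbon path, and C2-C3 has covered 8% of the way to its product bond order. Now the path to `CC[C:6]1=[C:3]([Si](C)(C)C)[C:9](=O)[C:2]1(F)F`: C9-C3 has covered 38% of the way to its product bond order at the transition state of the heavier-group carbon to carbonyl carbon path, and C2-C6 has covered 8% of the way to its product bond order.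

Next come the energies. Unless something else is named, barriers are counted from the separated molecules and given in electronic energy, in the gas phase, at ωB97M-V/def2-TZVP//B3LYP-D3(BJ)/def2-SVP. With that common zero in place, we can ask for the height of each barrier. In the calculation, the barrier in electronic energy above the separated molecules at ωB97M-V/def2-TZVP//B3LYP-D3(BJ)/def2-SVP in the gas phase on the lighter-group carbon to carbonyl carbon path, 1.4 kcal/mol, and that on the heavier-group carbon to carbonyl carbon path, 2.0 kcal/mol, are about the same. Set side by side, the barrier in electronic energy above the separated molecules at ωB97M-V/def2-TZVP//B3LYP-D3(BJ)/def2-SVP in the gas phase of the heavier-group carbon to carbonyl carbon path and that of the lighter-group carbon to carbonyl carbon path lie 0.6 kcal/mol apart, which counts as about the same.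

So what is the verdict on the two orientations? For this pair, the lighter-group carbon to carbonyl carbon path and the heavier-group carbon to carbonyl carbon path lie too close to name a winner.

What about the transition states themselves? Taken as whole structures, the two paths are about the same in the mean share of their change in bond order that the two forming bonds have made and the synchronicity, all at the transition state. Which new bond has come further within each pair? C9-C6 is further along than C2-C3 at the transition state of the lighter-group carbon to carbonyl carbon path. On the other path, C9-C3 is further along than C2-C6 at the transition state of the heavier-group carbon to carbonyl carbon path.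

Where do these saddle points stand along their paths? In the calculation, the transition state is early in both paths.

And what of the two products? The reaction energy in electronic energy between the separate, relaxed molecules of the two sides at ωB97M-V/def2-TZVP//B3LYP-D3(BJ)/def2-SVP in the gas phase on the lighter-group carbon to carbonyl carbon path, -67.7 kcal/mol, and that on the heavier-group carbon to carbonyl carbon path, -67.8 kcal/mol, are about the same.

There is one further comparison to set beside the barriers: the barrier in electronic energy above the separated molecules at B3LYP-D3(BJ)/def2-SVP in the gas phase on the lighter-group carbon to carbonyl carbon path, -2.9 kcal/mol, and that on the heavier-group carbon to carbonyl carbon path, -2.9 kcal/mol, are about the same.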